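`[CH:8]#[N+:6][NH-:3].Fc1cccc(C[C:4]#[CH:7])c1`

Notes on this step, for later. Start with the small partner: C8 carries one hydrogen and a triple bond to N6, N6 carries the formal plus charge, and N3, bonded to N6, carries the formal minus charge and one hydrogen. The other partner is a terminal alkyne. C7 is its end carbon and carries one hydrogen; C4 carries a methylene group, and that methylene leads to a benzene ring with a fluorine meta to it. The benzene ring and its fluorine stay outside the labelled atoms. The whole thing as drawn: `[CH:8]#[N+:6][NH-:3].Fc1cccc(C[C:4]#[CH:7])c1>>Fc1cccc(C[c:4]2[nH:3][n:6][cH:8][cH:7]2)c1`.

The step drawn here, read from left to right, is a 1,3-dipolar cycloaddition of a nitrile imine to an alkyne.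

Reading the right-hand side: two bonds form, C8-C7 and N3-C4, and a ring closes through C4, N3, N6, C8 and C7, five atoms in all. C8, C7, N3 and C4 each gain one new partner, and N6 gains none. C8 and C7, the two carbons with hydrogens, end up as neighbours. C4 with its methylene ends up next to N3, and N3 keeps its hydrogen. C8-N6 and C7-C4 are drawn triple on the left, and both stand in the new ring on the right. The formal charges on N6 and N3 are gone from the drawing on the right.

Conventions, so I can read this back: here the level is B3LYP-D3(BJ)/def2-SVP in the gas phase, energies are told in electronic energy and a barrier is measured from the complex of the two partners, save where something else is named. For the bonds, bond orders are Wiberg bond orders in the IAO basis and charges are IAO charges.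

Now the path, from the reactant end. Where does the transition state lie?

The transition state lies at 20% of the stretch of the path in which the bonds change. How far have the bond changes come there? Judged by how far the bond changes have come at the transition state, 16% on average (under 40% early, over 60% late), the transition state is early; the per cent of the stretch says where it lies on the way, which is another measure. The atoms to watch are C8 and C7 on one side and N3 and C4 on the other, and 20% into the stretch of the path in which the bonds change, the electronic energy at B3LYP-D3(BJ)/def2-SVP in the gas phase stands at 10.5 kcal/mol above the complex of the two partners; C8-C7 is 2.30 Å long (bond order 0.25), N3-C4 is 2.45 Å long (0.18).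

How high is the barrier from the complex of the two partners? The calculation gives a 10.5 kcal/mol barrier above the complex of the two partners, in electronic energy at B3LYP-D3(BJ)/def2-SVP in the gas phase. Beside it stands a 12.2 kcal/mol barrier above the complex of the two partners, in electronic energy at ωB97M-V/def2-TZVP//B3LYP-D3(BJ)/def2-SVP in the gas phase.

The path runs in one stage.

Where do C8 and C7, and N3 and C4, stand once the path has gone on to the last point I keep? 75% into the stretch of the path in which the bonds change, the electronic energy at B3LYP-D3(BJ)/def2-SVP in the gas phase stands at 53.8 kcal/mol below the complex of the two partners; C8-C7 is 1.57 Å long (bond order 1.08), N3-C4 is 1.84 Å long (0.87).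

Note that the point at 75% of that stretch is not the path's end: its energy stands 51.2 kcal/mol above the minimum at the product end of the path. In the calculation the step has a reaction energy that comes to -105.0 kcal/mol between the minima at the two ends of the path, in electronic energy at B3LYP-D3(BJ)/def2-SVP in the gas phase.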